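Let us draw the two partners side by side: `O=C1CC[N+:1](=[CH2:2])[N-:4]1` and `CCCC[C:5]#[CH:9]`. In the ring partner, N1 carries a positive formal charge and a double bond to C2, an unsubstituted methylene end. Next to N1 sits N4, with a negative formal charge and a bond to the carbonyl carbon of the ring. We turn to the alkyne and see a butyl group on C5 and a hydrogen on C9.

The reacting ends of the ring partner are C2 and N4, those of the alkyne are C5 and C9, and we can join them in two ways. Here is the fork on the board. We write one branch as `O=C1CC[N+:1](=[CH2:2])[N-:4]1.CCCC[C:5]#[CH:9]>>CCCC[C:5]1=[CH:9][CH2:2][N:1]2CCC(=O)[N:4]21`. C2-C9 forms and N4-C5 forms. The product is `CCCCC1=CCN2CCC(=O)N12`, and this branch goes by the name substituted carbon at nitrogen. We write the other branch as `O=C1CC[N+:1](=[CH2:2])[N-:4]1.CCCC[C:5]#[CH:9]>>CCCC[C:5]1=[CH:9][N:4]2C(=O)CC[N:1]2[CH2:2]1`. C2-C5 forms and N4-C9 forms. The product is `CCCC[C:5]1=[CH:9][N:4]2C(=O)CC[N:1]2[CH2:2]1`, and this branch goes by the name substituted carbon at carbon. On both branches C2-N1 drops to a single bond and C5-C9 drops from a triple to a double bond.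

What would one expect from the structures alone? The forecaster reasoned that C2 would be the electrophilic end, with its cationic nitrogen neighbour and no substituent. The forecaster reasoned that N4 would be the nucleophilic end, its lone pair tempered by the acyl group. The forecaster thought that the butyl group would polarise the triple bond and leave C9 the nucleophilic carbon. The forecaster argued that the butyl group would be better placed at N4 than at C2. The forecaster expected that the pairing of C9 with C2 and of C5 with N4 would have the lower barrier. The forecaster judged that the weak polarisation of an alkyl-substituted alkyne would keep the two barriers close.

Before any energy goes on the board: unless the sentence names something else, read every energy as electronic energy at ωB97M-V/def2-TZVP on geometries from B3LYP-D3(BJ)/def2-SVP in the gas phase and every barrier as measured from the separated molecules. The blind forecast that the substituted carbon at nitrogen path would have the lower barrier holds: the barrier in electronic energy above the separated molecules at ωB97M-V/def2-TZVP//B3LYP-D3(BJ)/def2-SVP in the gas phase on the substituted carbon at nitrogen path, 7.6 kcal/mol, is lower than that on the substituted carbon at carbon path, 11.5 kcal/mol. On the size of the separation, the blind forecast of 2.0 kcal/mol for the gap by which the substituted carbon at nitrogen path would lie below the other, both barriers taken in electronic energy above the separated molecules at ωB97M-V/def2-TZVP//B3LYP-D3(BJ)/def2-SVP in the gas phase, came out 1.9 kcal/mol too small, which counts as a hit.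

Now we walk each branch to its saddle point and look at the two new bonds there. The bond orders are of Wiberg's kind, in the IAO basis, at B3LYP-D3(BJ)/def2-SVP. We start with the substituted carbon at nitrogen path. The optimised saddle point has 2.12 Å for C2-C9 and 2.45 Å for N4-C5 at the transition state of the substituted carbon at nitrogen path. Counted by bond order, C2-C9 has covered 36% of the way to its product bond order, and N4-C5 has covered 19% of the way to its product bond order. C2-C9 is further along than N4-C5 at the transition state of the substituted carbon at nitrogen path.

Now we move our pens to the substituted carbon at carbon path. Its saddle point shows 2.20 Å for C2-C5 and 2.25 Å for N4-C9 at the transition state of the substituted carbon at carbon path. Counted by bond order, C2-C5 has covered 33% of the way to its product bond order, and N4-C9 has covered 25% of the way to its product bond order. Where do these saddle points stand along their paths? The transition state is early in both paths.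

We can now set the two saddle points against their common zero. The substituted carbon at nitrogen path is favoured over the substituted carbon at carbon path, of the paths computed, and the barrier in electronic energy above the separated molecules at ωB97M-V/def2-TZVP//B3LYP-D3(BJ)/def2-SVP in the gas phase of the substituted carbon at carbon path lies 3.9 kcal/mol above that of the substituted carbon at nitrogen path.

What about the other end of each path, the products we drew at the start? The reaction energy in electronic energy between the separate, relaxed molecules of the two sides at ωB97M-V/def2-TZVP//B3LYP-D3(BJ)/def2-SVP in the gas phase on the substituted carbon at carbon path, -57.9 kcal/mol, is higher than that on the substituted carbon at nitrogen path, -60.7 kcal/mol.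

One more pair of barriers belongs on the board beside these. The barrier in electronic energy above the separated molecules at B3LYP-D3(BJ)/def2-SVP in the gas phase on the substituted carbon at nitrogen path, 2.4 kcal/mol, is lower than that on the substituted carbon at carbon path, 7.6 kcal/mol.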